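`C[CH2:2][N:6](N)[C:4](N)=O>>C/[CH:2]=[N:6]\N.N[CH:4]=O`

Of the ethyl group's methylene carbon, the hydrogen it gives up and the carbonyl carbon, which atom is most positive at the transition state of the three places along the path?

The reactant `C[CH2:2][N:6](N)[C:4](N)=O` is a urea whose one nitrogen bears an ethyl group and an amino group. The products are a hydrazone, `C/[CH:2]=[N:6]\N`, and formamide, `N[CH:4]=O`. C4-H2 forms, while C2-H2 and N6-C4 break, and the reacting atoms close a ring of four atoms at the transition state.

For the hydrazone and formamide, the product end of the path is one complex in which the product molecules lie side by side.

Reactant end of the path, transition state, product end: in that order, the named atoms' IAO charges, at B3LYP-D3(BJ)/def2-SVP, in e: H2 0.11, 0.03, 0.09; C2 -0.12, 0.14, -0.02; N6 -0.13, -0.21, -0.20; C4 0.47, 0.39, 0.32.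

C2 is the methylene carbon of the ethyl group, bonded to the methyl group, to the migrating hydrogen H2 and to the substituted nitrogen N6; of the three places it is at the transition state that C2 is most positive: by 0.26 e against the reactant end of the path, by 0.16 e against the product end.

Again reactant end, transition state, product end of the path: the Wiberg orders (IAO basis, at B3LYP-D3(BJ)/def2-SVP) of the bonds that change: C4-H2 0.00, 0.57, 0.89; C2-H2 0.95, 0.25, 0.00; N6-C4 1.12, 0.65, 0.00; C2-N6 0.98, 1.25, 1.82.

C2-H2 is the bond from the methylene carbon to the migrating hydrogen, and N6-C4 joins the substituted nitrogen to the carbonyl carbon; at the transition state C2-H2, which breaks, has gone through 74% of its change in bond order, the most among the bonds that form or break, and N6-C4, which breaks, through 42%, the least.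

The synchronicity at the transition state is 0.85: it is counted only over the bonds that form or break (C4-H2, C2-H2 and N6-C4), not over those that only change their order, and 1 would mean that all of them have gone through the same share of their change in bond order.

Added up over the changing bonds that end at one atom, the Wiberg orders at the reactant end of the path, at the transition state and at the product end come to: C2 (C2-H2 and C2-N6): 1.93, 1.50, 1.82, lowest at the transition state.

Of every 100 labelled carbon and hydrogen atoms, in the steps computed for this set as this one was, that have two or more changing bonds and are more positive at the transition state than at either end of the path, the sum of these bonds' orders is lowest at the transition state, by 0.10 or more against both ends, in 84, neither lowest nor highest by that much in 15, and highest in 1; C2 is one of the 84 with the lowest sum at the transition state.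

For the hydrogen H2 to cross from the methylene carbon to the carbonyl carbon through this ring of four atoms, the calculation gives a barrier of 90.8 kcal/mol in electronic energy above the minimum at the reactant end of the path at ωB97M-V/def2-TZVP//B3LYP-D3(BJ)/def2-SVP in the gas phase.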